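Which bonds have to change in `CO[C:3]1=[CH:9][CH:1]=[CH:2]CC1.C[C:5]#[C:4]C#N>>CO[C@@:3]12CC[C@@H:2]([CH:1]=[CH:9]1)[C:4](C#N)=[C:5]2C`? Two new bonds have to form, C3-C5 and C2-C4, and nothing in the drawing has to break outright. C3 carries the methoxy group, C5 the methyl group and C4 the cyano group, while C2 is a ring carbon with one hydrogen. Inside the ring, C9-C1 rises to a double bond, and C3-C9 and C1-C2 each drop to a single bond. C5-C4 goes from a triple bond to a double bond. The step drawn here, read from left to right, is a Diels-Alder reaction with an alkyne as the dienophile.

What has to be known before any barrier can be trusted as a number? First, where the structures come from. The saddle point and the minima on both sides were optimised at B3LYP-D3(BJ)/def2-SVP, and at the saddle point the reacting atoms form a ring of six atoms. Every other level here is a single point on those structures. Two questions remain open. How high is the saddle point, and how much does that figure depend on the level used for the energy?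

From here on, barriers are counted from the separated molecules; unless something else is named they are given in electronic energy, in the gas phase, at B3LYP-D3(BJ)/def2-SVP. The calculation places the step at a barrier of 16.4 kcal/mol at B3LYP-D3(BJ)/def2-SVP in the gas phase, in electronic energy, above the separated molecules. And what separates the two ends of the step? The answer is a -43.3 kcal/mol reaction energy at B3LYP-D3(BJ)/def2-SVP in the gas phase, in electronic energy, between the separate, relaxed molecules of the two sides.

Can those two figures be taken at face value? The test begins with the two levels whose names end in the same basis set as the geometry's own. Single points at the first of them yield a barrier of 14.8 kcal/mol at PBE0-D3(BJ)/def2-SVP//B3LYP-D3(BJ)/def2-SVP in the gas phase, in electronic energy, above the separated molecules. For the two sides they yield a -53.0 kcal/mol reaction energy at PBE0-D3(BJ)/def2-SVP//B3LYP-D3(BJ)/def2-SVP in the gas phase, in electronic energy, between the separate, relaxed molecules of the two sides. What is the shift in the barrier? From B3LYP-D3(BJ)/def2-SVP to PBE0-D3(BJ)/def2-SVP//B3LYP-D3(BJ)/def2-SVP the barrier, counted from the separated molecules, falls by 1.6 kcal/mol; both barriers are in electronic energy in the gas phase.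

The second of them places the step at a barrier of 21.1 kcal/mol at ωB97X-D/def2-SVP//B3LYP-D3(BJ)/def2-SVP in the gas phase, in electronic energy, above the separated molecules, and the two sides are separated by a -49.8 kcal/mol reaction energy at ωB97X-D/def2-SVP//B3LYP-D3(BJ)/def2-SVP in the gas phase, in electronic energy, between the separate, relaxed molecules of the two sides. Again the shift has to be stated. From B3LYP-D3(BJ)/def2-SVP to ωB97X-D/def2-SVP//B3LYP-D3(BJ)/def2-SVP the barrier, counted from the separated molecules, rises by 4.7 kcal/mol; both barriers are in electronic energy in the gas phase.

What happens when the name before the slash stays and the basis set after it is new? The calculation now returns a barrier of 22.6 kcal/mol at ωB97X-D/6-311+G(d,p)//B3LYP-D3(BJ)/def2-SVP in the gas phase, in electronic energy, above the separated molecules. Between the two sides stands a -45.8 kcal/mol reaction energy at ωB97X-D/6-311+G(d,p)//B3LYP-D3(BJ)/def2-SVP in the gas phase, in electronic energy, between the separate, relaxed molecules of the two sides. From B3LYP-D3(BJ)/def2-SVP to ωB97X-D/6-311+G(d,p)//B3LYP-D3(BJ)/def2-SVP the barrier, counted from the separated molecules, rises by 6.2 kcal/mol; both barriers are in electronic energy in the gas phase.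

One level remains, with a name and a basis set of its own. Its single points yield a barrier of 22.1 kcal/mol at M06-2X/def2-TZVP//B3LYP-D3(BJ)/def2-SVP in the gas phase, in electronic energy, above the separated molecules. For the two sides, the figure is a -41.7 kcal/mol reaction energy at M06-2X/def2-TZVP//B3LYP-D3(BJ)/def2-SVP in the gas phase, in electronic energy, between the separate, relaxed molecules of the two sides. From B3LYP-D3(BJ)/def2-SVP to M06-2X/def2-TZVP//B3LYP-D3(BJ)/def2-SVP the barrier, counted from the separated molecules, rises by 5.7 kcal/mol; both barriers are in electronic energy in the gas phase.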